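Let us write the step on the board: `CO[C:6](=[CH2:3])/[C:2](C)=[CH:5]\[CH3:9]>>CO/[C:6]([CH3:3])=[C:2](\C)[CH:5]=[CH2:9]`. The forecaster pictured a single cyclic transition state, with H9 bridging the two ends of the chain. As drawn, from left to right, this step is a [1,5]-sigmatropic hydrogen shift.

Let us walk along the chain with our chalk, reading only what is drawn. C3 is a methylene end, double-bonded to C6, and C6 carries the methoxy group. C6 is singly bonded to C2, which carries a methyl group and is double-bonded to C5. C5 is joined to C9, the methyl end that holds H9. On the product side, the former H9 stands on C3, C6 and C2 share a double bond, and C5 and C9 make up a vinyl end. H9-C9 breaks and H9-C3 forms. C9-C5 and C2-C6 rise to double bonds, while C5-C2 and C6-C3 drop to single bonds.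

Now we retrace the forecaster's reasoning from these drawings. The forecaster reasoned that bringing the open chain into a ring would make the step demanding. It thought the lone pair of the methoxy group should ease the barrier modestly. The forecaster mistook the product for the more substituted diene, though both dienes carry the same number of substituents overall, and judged that it should lie below the reactant in free energy. The forecaster concluded that the transition state should be central. It reasoned that the breaking H9-C9 should be the shorter of the two partial bonds at that point.

We leave that on the board and turn to the optimised structures, taking the two partial bonds one at a time. Let us begin at the departing end of the chain. The path opens with an H9-C9 distance of 1.10 Å at the reactant end of the path and reaches an H9-C9 distance of 1.44 Å at the transition state. The forecast of 1.38 Å for H9-C9 turned out 0.06 Å too short, which counts as a hit.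

Now we cross to the receiving end of the chain. The optimised saddle point has an H9-C3 distance of 1.42 Å. The forecast of 1.45 Å for H9-C3 turned out 0.03 Å too long, which counts as a hit. The path closes with an H9-C3 distance of 1.09 Å at the product end of the path.

Lengths are one ruler, and we want a second one. By bond order is meant the Wiberg bond order in the IAO basis, by charge the IAO charge, at B3LYP-D3(BJ)/def2-SVP. For the moving hydrogen we read H9-C9 with a bond order of 0.45 at the transition state and H9-C3 with a bond order of 0.47. Along the carbon chain, the two bonds that gain order show C9-C5 with a bond order of 1.37 and C2-C6 with a bond order of 1.33. The two that give up order show C5-C2 with a bond order of 1.47 and C6-C3 with a bond order of 1.32.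

How far along is the hydrogen at this point? H9-C9 stands at 53% of its change in bond order, and H9-C3 stands at 49% of its change in bond order. On average the two forming and breaking bonds stand at 51% of their change in bond order. The blind forecast that the transition state would be central holds: the saddle point is central. At the transition state, H9-C9 and H9-C3 are about equally far along, and along the path H9-C9 and H9-C3 change together. Along the path the bonds change in one stage.

What do the atoms at the two ends of the moving hydrogen carry? H9 shows a charge of 0.14 e on H9 at the reactant end of the path and a charge of 0.15 e on H9 at the transition state. The departing carbon shows a charge of -0.39 e on C9 at the reactant end of the path and a charge of -0.38 e on C9 at the transition state. The receiving carbon shows a charge of -0.41 e on C3 at the reactant end of the path and a charge of -0.42 e on C3 at the transition state.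

That leaves the energies, and we need a convention for them. Energies are given in free energy (low modes after Grimme, 1 atm) at ωB97M-V/def2-TZVP//B3LYP-D3(BJ)/def2-SVP in the gas phase and a barrier is counted from the minimum at the reactant end of the path, unless something else is named. Comparing the two ends of the step, we have a reaction energy of 4.2 kcal/mol at ωB97M-V/def2-TZVP//B3LYP-D3(BJ)/def2-SVP in the gas phase, in free energy (low modes after Grimme, 1 atm), between the minima at the two ends of the path. At this level and between these minima, the forecast that the product would lie below the reactant does not hold.

What does a continuum medium do to the climb? The barrier, counted from the reactant at its lowest located minimum, moves by 0.3 kcal/mol on the way from the gas phase into the SMD (solvation model based on density) continuum model of acetonitrile, at B3LYP-D3(BJ)/def2-SVP, in electronic energy: the two values count as about the same. The barrier, counted from the reactant at its lowest located minimum, moves by 0.2 kcal/mol on the way from the gas phase into the SMD (solvation model based on density) continuum model of toluene, at B3LYP-D3(BJ)/def2-SVP, in electronic energy: the two values count as about the same.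

Now the climb itself, across the functionals on the same geometries. With the saddle point and the minima on both sides kept as optimised at B3LYP-D3(BJ)/def2-SVP, the barrier in free energy (low modes after Grimme, 1 atm) above the minimum at the reactant end of the path in the gas phase comes to 32.5 kcal/mol at B3LYP-D3(BJ)/def2-SVP, 34.5 kcal/mol at B3LYP/6-31G(d), 37.4 kcal/mol at M06-2X/def2-TZVP, 36.9 kcal/mol at ωB97X-D/def2-TZVP and 37.5 kcal/mol at ωB97M-V/def2-TZVP. The blind forecast of 34.0 kcal/mol for the barrier in free energy (low modes after Grimme, 1 atm) above the minimum at the reactant end of the path at ωB97M-V/def2-TZVP//B3LYP-D3(BJ)/def2-SVP in the gas phase turned out 3.5 kcal/mol too low.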